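I begin with what sits on the reacting atoms in `C1CC12[CH:5]=[CH:4][CH:9]=[CH:3]2.FC(F)[CH:2]=[O:8]>>FC(F)[C@@H:2]1[C@H:5]2C3(CC3)[C@H:3]([CH:9]=[CH:4]2)[O:8]1`. C2 carries the difluoromethyl group and one hydrogen, and it is double-bonded to O8. C5 and C3 are both bonded to the carbon shared by the five-membered ring and the three-membered ring. C5 is double-bonded to C4, and C3 is double-bonded to C9. C4 and C9 are joined by a single bond.

Now I compare the two sides. C2 ends up bonded to C5, and O8 ends up bonded to C3. Two bonds form: C5-C2 and C3-O8. C2-O8 drops to a single bond. C5-C4 drops to a single bond, and so does C9-C3. C4-C9 rises to a double bond. The step drawn here, read from left to right, is a hetero-Diels-Alder reaction of a diene with a heterodienophile.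

The saddle point and the minima on both sides were optimised at B3LYP-D3(BJ)/def2-SVP. At the saddle point the reacting atoms form a ring of six atoms, and the arrangement is endo, with difluoromethyl as the reference group. Every other level here is a single point on those geometries.

I have three questions. How high is the barrier? What is the reaction energy? How far do these two numbers differ from level to level?

Unless something else is named, an energy here is an electronic energy at B3LYP-D3(BJ)/def2-SVP in the gas phase and a barrier is counted from the separated molecules. I start at the geometry's own level, where the calculation gives a 10.7 kcal/mol barrier at B3LYP-D3(BJ)/def2-SVP in the gas phase, in electronic energy, above the separated molecules. The two ends of the step are separated by a reaction energy of -13.0 kcal/mol at B3LYP-D3(BJ)/def2-SVP in the gas phase, in electronic energy, between the separate, relaxed molecules of the two sides.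

Next I change the basis set and keep the name of the method. On those geometries I get a 15.1 kcal/mol barrier at B3LYP-D3(BJ)/def2-TZVP//B3LYP-D3(BJ)/def2-SVP in the gas phase, in electronic energy, above the separated molecules. For the two ends I note a reaction energy of -5.8 kcal/mol at B3LYP-D3(BJ)/def2-TZVP//B3LYP-D3(BJ)/def2-SVP in the gas phase, in electronic energy, between the separate, relaxed molecules of the two sides. How far is that barrier from my starting number? Set against B3LYP-D3(BJ)/def2-SVP, B3LYP-D3(BJ)/def2-TZVP//B3LYP-D3(BJ)/def2-SVP raises the barrier, counted from the separated molecules, by 4.4 kcal/mol; both barriers are in electronic energy in the gas phase.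

Now I turn to ωB97X-D/6-311+G(d,p). On the same structures I get a 14.9 kcal/mol barrier at ωB97X-D/6-311+G(d,p)//B3LYP-D3(BJ)/def2-SVP in the gas phase, in electronic energy, above the separated molecules. The two ends now stand at a reaction energy of -13.4 kcal/mol at ωB97X-D/6-311+G(d,p)//B3LYP-D3(BJ)/def2-SVP in the gas phase, in electronic energy, between the separate, relaxed molecules of the two sides. I set this barrier against my starting number as well. Set against B3LYP-D3(BJ)/def2-SVP, ωB97X-D/6-311+G(d,p)//B3LYP-D3(BJ)/def2-SVP raises the barrier, counted from the separated molecules, by 4.2 kcal/mol; both barriers are in electronic energy in the gas phase.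

One level remains, ωB97X-D/def2-TZVP. On the same geometries I now have a 16.7 kcal/mol barrier at ωB97X-D/def2-TZVP//B3LYP-D3(BJ)/def2-SVP in the gas phase, in electronic energy, above the separated molecules. The two ends are separated by a reaction energy of -11.9 kcal/mol at ωB97X-D/def2-TZVP//B3LYP-D3(BJ)/def2-SVP in the gas phase, in electronic energy, between the separate, relaxed molecules of the two sides. The same question goes to this last barrier. Set against B3LYP-D3(BJ)/def2-SVP, ωB97X-D/def2-TZVP//B3LYP-D3(BJ)/def2-SVP raises the barrier, counted from the separated molecules, by 6.0 kcal/mol; both barriers are in electronic energy in the gas phase.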